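`C/[CH:9]=[CH:3]/[CH:4]=[CH2:7].CC/[CH:8]=[N:6]/C`

Let us begin with the ring of six atoms in which the bonds change: C7, C4, C3, C9, N6 and C8, read round the ring in that order. We write the step on the board: `C/[CH:9]=[CH:3]/[CH:4]=[CH2:7].CC/[CH:8]=[N:6]/C>>CC[C@@H:8]1[CH2:7][CH:4]=[CH:3][C@H:9](C)[N:6]1C`. The step drawn here, read from left to right, is a hetero-Diels-Alder reaction of a diene with a heterodienophile. Now look at the drawing. One molecule carries the double bonds C3-C9 and C7-C4, with a methyl group on C9. The other partner carries the double bond C8-N6, with the ethyl group on C8 and a methyl group on N6. Two bonds form, C7-C8 and C9-N6. C8-N6 drops to a single bond, C3-C9 drops to a single bond, C7-C4 drops to a single bond, and C4-C3 rises to a double bond. The transition state is endo, with ethyl as the reference group.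

How high is this saddle point? And when someone quotes one number as the barrier, which kind of energy is meant, and from which zero is it counted? To have a common language, energies are given in electronic energy at ωB97M-V/def2-TZVP//B3LYP-D3(BJ)/def2-SVP in the gas phase and a barrier is counted from the separated molecules, unless something else is named. Counted that way, the calculation gives the step a barrier that comes to 26.1 kcal/mol above the separated molecules, in electronic energy at ωB97M-V/def2-TZVP//B3LYP-D3(BJ)/def2-SVP in the gas phase.

Now we walk along the kinds of energy, one at a time. Zero-point energy comes in next, and the board carries a barrier that comes to 28.3 kcal/mol above the separated molecules, in electronic energy with zero-point energy at ωB97M-V/def2-TZVP//B3LYP-D3(BJ)/def2-SVP in the gas phase. For enthalpy we write a barrier that comes to 27.2 kcal/mol above the separated molecules, in enthalpy at ωB97M-V/def2-TZVP//B3LYP-D3(BJ)/def2-SVP in the gas phase. The free energy of activation is the difference in Gibbs free energy between the transition state and the reactants in their standard state, the quantity that enters the rate constant of transition state theory. The harmonic treatment gives a barrier that comes to 41.9 kcal/mol above the separated molecules, in free energy (harmonic, 1 atm) at ωB97M-V/def2-TZVP//B3LYP-D3(BJ)/def2-SVP in the gas phase. The low modes get their treatment after Grimme, and we note a barrier that comes to 42.2 kcal/mol above the separated molecules, in free energy (low modes after Grimme, 1 atm) at ωB97M-V/def2-TZVP//B3LYP-D3(BJ)/def2-SVP in the gas phase. Then comes the standard state. Moving to the molar standard state, the harmonic treatment gives a barrier that comes to 40.1 kcal/mol above the separated molecules, in free energy (harmonic, 1 M) at ωB97M-V/def2-TZVP//B3LYP-D3(BJ)/def2-SVP in the gas phase. The low-mode treatment in that standard state gives a barrier that comes to 40.3 kcal/mol above the separated molecules, in free energy (low modes after Grimme, 1 M) at ωB97M-V/def2-TZVP//B3LYP-D3(BJ)/def2-SVP in the gas phase.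

Every count so far starts from the separated molecules. Yet the two partners also meet in a complex, and that minimum at the reactant end of the path is a zero of its own. Measured from that complex, the step has a barrier that comes to 27.1 kcal/mol above the complex of the two partners, in electronic energy at ωB97M-V/def2-TZVP//B3LYP-D3(BJ)/def2-SVP in the gas phase. The molar free energy from the same complex stands as a barrier that comes to 33.1 kcal/mol above the complex of the two partners, in free energy (harmonic, 1 M) at ωB97M-V/def2-TZVP//B3LYP-D3(BJ)/def2-SVP in the gas phase. How far apart do the two zeros lie? Counted from the complex of the two partners the barrier in electronic energy at B3LYP-D3(BJ)/def2-SVP in the gas phase is 1.7 kcal/mol higher than counted from the separated molecules. The depth of the complex is no sharp number here: in a double-zeta basis close partners borrow each other's basis functions, and that lowers both the complex and the transition state by a few kcal/mol against the separated molecules.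

Where does the step lead? The path closes with a reaction energy of -26.4 kcal/mol between the minima at the two ends of the path, in electronic energy at B3LYP-D3(BJ)/def2-SVP in the gas phase. It also carries a reaction energy of -27.4 kcal/mol between the minima at the two ends of the path, in electronic energy at ωB97M-V/def2-TZVP//B3LYP-D3(BJ)/def2-SVP in the gas phase.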